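At the reactant end of the path, before any bond has started to change, the molecule is an open chain of six carbon atoms, and the reaction as drawn runs from that chain to a ring: `F/[CH:4]=[CH:9]\[CH:3]=[CH:8]/[CH:6]=[CH2:1]>>F[C@@H:4]1[CH2:1][CH:6]=[CH:8][CH:3]=[CH:9]1`. The step drawn here, read from left to right, is a 6 pi electrocyclic ring closure. The reactant `[CH2:1]=[CH:6]/[CH:8]=[CH:3]\[CH:9]=[CH:4]/F` is a fluorohexatriene. Reading along the chain from the fluorine, C4 carries the fluorine and one hydrogen and is double-bonded to C9. C9 is singly bonded to C3, C3 is double-bonded to C8, C8 is singly bonded to C6, and C6 is double-bonded to C1, a methylene end. Three double bonds thus alternate with two single bonds. The central double bond, C8-C3, is drawn with C9 and C6 on the same side, and the double bond at the fluorine end is drawn with the fluorine and C3 on the same side. C9, C3, C8 and C6 each bear one hydrogen and no other group. The two ends of the chain are C4 and C1, and these are the atoms that become joined. C1-C4 forms, the one new bond of the step, and no bond breaks. The other five changes are changes of order along the chain. C1-C6 drops to a single bond, C8-C3 drops to a single bond, and C9-C4 drops to a single bond. C6-C8 rises to a double bond, and C3-C9 rises to a double bond. The product `F[C@H:4]1[CH:9]=[CH:3][CH:8]=[CH:6][CH2:1]1` is a fluorocyclohexadiene, a six-membered carbocycle. Its ring runs from C4 through C1, C6, C8, C3 and C9 and back to C4. In this ring, C1 is a methylene group joined to C4 and C6. C4 bears the fluorine and one hydrogen, is joined to C1 and C9, and is a stereocentre, drawn with one configuration. The fluorine stays on C4 throughout, so it sits directly on one of the two atoms of the new bond. The other atom of that bond, C1, bears hydrogens alone. The neighbours of these two atoms in the chain, C9 and C6, each bear one hydrogen. Counted from the minimum at the reactant end of the path, the energies are electronic, at B3LYP-D3(BJ)/def2-SVP in the gas phase; how far a bond has come is measured by the share made of its change in Wiberg bond order from end to end of the path. The barrier comes to 22.2 kcal/mol, the reaction energy to -25.3 kcal/mol. The saddle point in numbers: C1-C4 2.26 Å (bond order 0.40). At the saddle point the forming bond has come 39% of its way; its class, 174 steps computed alike, has a median of 40%, with eight of ten from 37% to 41%: this step lies inside that span. These steps split at their median reaction energy, -22.7 kcal/mol: the more downhill half has its saddle points at a median of 41%, the other half at 39%: 2 points apart, the more downhill half the further along, but step by step the tie is weak (a correlation of -0.45 between reaction energy and progress; short of -0.50): in this class the two halves do not part clearly; this step is of the more downhill half. Three classes computed alike, in the order of their median reaction energies, each with that median and with the median of how far the bonds have come at its saddle points: a 1,3-dipolar cycloaddition of a diazo compound to an alkyne, 233 steps: -44.0 kcal/mol, 27%; this step's class, 174 steps: -22.7 kcal/mol, 40%; a loss of dihydrogen from a cyclohexa-1,4-diene to an arene, 45 steps: -3.4 kcal/mol, 47%. In this step's class the bonds have come within 3 points of the class's median in eight of ten or more of the steps: so much to allow for on a next step of the class.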